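`O=C1CCC[CH:1]=[C:2]1Cl.FC(F)(F)[C:8](=[O:6])[O:4][OH:5]>>O=C1CCC[C@@H:1]2[C@@:2]1(Cl)[O:5]2.FC(F)(F)[C:8]([OH:6])=[O:4]`

`O=C1CCC[CH:1]=[C:2]1F.FC(F)(F)[C:8](=[O:6])[O:4][OH:5]>>O=C1CCC[C@@H:1]2[C@@:2]1(F)[O:5]2.FC(F)(F)[C:8]([OH:6])=[O:4]`

The pair shown is made of two reactions of a single class: from left to right as drawn, an epoxidation of an alkene by a peracid (the Prilezhaev reaction) each time.

The one change between the two drawings is the atom on C2: the chloro member carries chlorine there, the fluoro member fluorine. The left-hand side of each reaction has a six-membered ring ketone and trifluoroperacetic acid. In the ketone, C1 and C2 share the ring double bond. In the peracid, C8 is double-bonded to O6 and linked through O4 and O5 to H5. The right-hand side of each reaction has an epoxide, its ring closed through C1, C2 and O5, and trifluoroacetic acid.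

In both members, three bonds stand on the right-hand side that the left-hand side lacks: C1-O5 and C2-O5 in the epoxide, and H5-O6 in the acid. Two bonds are gone: O5-H5 and O5-O4. C1-C2 drops to a single bond. In the acid, C8-O6 drops to a single bond and O4-C8 rises to a double bond.

The changed group sits on C2 on each side, directly on an atom whose bonds change. On the left-hand side, it is attached to a carbon of the ring double bond, with C1 next to it. On the right-hand side, it is attached to a carbon of the epoxide, with C1 and O5 as neighbours.

Both reaction energies are defined alike: the difference between the separate, relaxed molecules of the two sides, with the left-hand side subtracted; the same structures, those optimised at B3LYP-D3(BJ)/def2-SVP, are used at both levels; what is compared throughout is the electronic reaction energy in the gas phase; reaction energies are ranked with their signs, the more negative being the lower, and not ranked at 1.0 kcal/mol or less apart.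

The chloro member's reaction energy at B3LYP-D3(BJ)/def2-SVP amounts to -48.9 kcal/mol, the fluoro member's to -52.5 kcal/mol: the fluoro member is lower in reaction energy by 3.6 kcal/mol.

The reaction energies at ωB97M-V/def2-TZVP are -51.2 kcal/mol (the chloro member) and -55.0 kcal/mol (the fluoro member), so that the fluoro member lies 3.8 kcal/mol lower.

On paper, the fluoro member's reaction forwards and the chloro member's backwards add up to an exchange, whose energy is the fluoro member's reaction energy less the chloro member's.

From B3LYP-D3(BJ)/def2-SVP to ωB97M-V/def2-TZVP, -2.3 kcal/mol is the shift of the chloro member's reaction energy and -2.5 kcal/mol that of the fluoro member's: the difference goes from -3.6 kcal/mol to -3.8 kcal/mol, a change of 0.2 kcal/mol.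

For this class the count runs over 570 pairs, which draw on 412 reactions: signs aside, the median is 1.8 kcal/mol for a reaction energy's shift and 0.2 kcal/mol for a difference's change, and 0.5 kcal/mol bounds the change in eight pairs out of ten; 314 pairs can be ranked at B3LYP-D3(BJ)/def2-SVP, and at ωB97M-V/def2-TZVP the ranking is unchanged in 289, reversed in none and lost, as too close, in 25; that count includes this pair.

For a pair of the class that was not counted, take the difference at ωB97M-V/def2-TZVP to be its value at B3LYP-D3(BJ)/def2-SVP: within 0.5 kcal/mol of that value eight times out of ten; of the 314 ranked pairs the ranking survives in 289; one reaction energy alone shifts by 1.8 kcal/mol in the median, at least double the 0.2 kcal/mol of a difference; whether either level is right in itself, these counts do not say.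

Held against that rule, this pair's difference changes by 0.2 kcal/mol, within the rule's 0.5 kcal/mol; at B3LYP-D3(BJ)/def2-SVP as at ωB97M-V/def2-TZVP, the lower reaction energy belongs to the fluoro member.

How often such an estimate holds was counted on some computed cases of the class; for further cases it may hold less often.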